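I start with the drawing of the bromo member: `C[B:2](C)[C@H:3]1[CH:4]=[CH:9][CH:1]=[C:8]1Br>>C[B:2](C)[C@@H:4]1[CH:3]=[C:8](Br)[CH:1]=[CH:9]1`. A dimethylboryl group sits on C3, and its boron is B2. C3 also carries one hydrogen and is joined to C4 and C8. C8 carries the bromine. Now the other member: `C[B:2](C)[C@@H:3]1[CH:4]=[CH:9][CH:1]=[C:8]1C(F)(F)F>>C[B:2](C)[C@H:4]1[CH:3]=[C:8](C(F)(F)F)[CH:1]=[CH:9]1`. The same skeleton, the same boron on C3, and a trifluoromethyl group on C8 where the bromine stood. That is the one change.

Where does it sit relative to the reacting atoms? I read the bonds. B2-C3 breaks. B2-C4 forms. C3-C8 rises to a double bond, and so does C9-C1. C4-C9 drops to a single bond, and so does C1-C8. Boron has walked from C3 to C4 in one step. The varied group stands on C8, right beside C3, the atom that loses boron. C8 itself gains no bond to boron and loses none. I commit to that placement: next to a reacting atom, on a carbon whose ring bonds change order.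

What should the change do? The forecaster pictured boron bridging C3 and C4. It reasoned that the ring would take on partly negative character there. The forecaster expected a trifluoromethyl group on C8 to stabilize that charge better than bromine. The forecaster reasoned that the broader group would also press harder on boron in the reactant. It expected that pressure to ease as boron moved toward C4. Both effects should point the same way. The forecaster expected the trifluoromethyl member to have the lower barrier, and it guessed a size for the gap.

Energies are given in electronic energy at ωB97M-V/def2-TZVP//B3LYP-D3(BJ)/def2-SVP in the gas phase, unless something else is named, and a barrier is counted from the reactant at its lowest located minimum. On the direction of the effect, the blind forecast that the trifluoromethyl member would have the lower barrier does not hold: the barrier in electronic energy above the reactant at its lowest located minimum at ωB97M-V/def2-TZVP//B3LYP-D3(BJ)/def2-SVP in the gas phase for the trifluoromethyl member, 5.5 kcal/mol, is higher than that for the bromo member, 4.3 kcal/mol. The blind forecast of 2.0 kcal/mol for the gap by which the trifluoromethyl member would lie below the other, both barriers taken in electronic energy above the reactant at its lowest located minimum at ωB97M-V/def2-TZVP//B3LYP-D3(BJ)/def2-SVP in the gas phase, came out 3.2 kcal/mol too large. Taking the bromo member as the reference, the barrier in electronic energy above the reactant at its lowest located minimum at ωB97M-V/def2-TZVP//B3LYP-D3(BJ)/def2-SVP in the gas phase of the trifluoromethyl member lies 1.2 kcal/mol above that of the bromo member.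

Now I look at each transition state. Bond orders are Wiberg bond orders in the IAO basis, at B3LYP-D3(BJ)/def2-SVP. The group stands beside C3. I ask how far B2-C3 has come, then B2-C4, then how evenly the two change. The two members are about the same in the mean share of their change in bond order that the two forming and breaking bonds have made, the share of its change in bond order that B2-C4 has made, the share of its change in bond order that B2-C3 has made and the synchronicity, all at the transition state. Next I place the saddle point on the path. Along the path, the transition state is central in both members.

Where does the step end? I compare the two sides of each reaction. The reaction energy in electronic energy between the separate, relaxed molecules of the two sides at ωB97M-V/def2-TZVP//B3LYP-D3(BJ)/def2-SVP in the gas phase for the bromo member, 1.0 kcal/mol, and that for the trifluoromethyl member, 1.2 kcal/mol, are about the same.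

I have one check left, the pair of barriers from the method that built the geometries. The barrier in electronic energy above the reactant at its lowest located minimum at B3LYP-D3(BJ)/def2-SVP in the gas phase for the bromo member, 4.7 kcal/mol, is lower than that for the trifluoromethyl member, 6.6 kcal/mol.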